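Bonds to sort out in `O=[CH:5][NH:6]O[CH:8]=[O:4]>>O=[CH:5][O:4][CH:8]1O[NH:6]1`: N6-C8 and C5-O4 form, N6-C5 breaks. The steps of its class are taken from two public data sets and computed anew: those in which the same pattern of bonds between the same elements forms, breaks and changes in order.

The reactant is a hydroxylamine with a formyl group on each heteroatom: C5 is the formyl carbon on nitrogen, C8 the formyl carbon on oxygen. Reading along the chain, C5 carries one hydrogen and a doubly bonded oxygen with no label, and its third bond goes to N6. N6 carries one hydrogen and a bond to the unlabelled oxygen of the hydroxylamine. That oxygen links N6 to C8. C8 carries one hydrogen and the doubly bonded O4. The molecule is open-chain and neutral, with no formal charges drawn anywhere.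

Four atoms take part in the bond changes: N6, C5, O4 and C8. C8-O4 drops to a single bond. At the saddle point the reacting atoms form a ring of four atoms. N6 and C8 are linked through the unlabelled oxygen in the reactant, and that oxygen keeps both of its bonds in the step. The doubly bonded oxygen on C5 stays on C5 with its double bond, and each hydrogen on C5, N6 and C8 stays where it is drawn.

New in the product is a three-membered oxaziridine ring of C8, N6 and the unlabelled oxygen, and the C5 formyl group now sits on O4, which makes O4 a formate ester oxygen on the ring carbon C8.

Gas phase, electronic energies, barriers from the minimum at the reactant end of the path; the geometries come from B3LYP-D3(BJ)/def2-SVP. At M06-2X/def2-TZVP this step's barrier is 62.4 kcal/mol, at ωB97M-V/def2-TZVP 62.1 kcal/mol: a move by -0.3 kcal/mol. Of its class 96 steps are computed alike: for them that move has a median of -0.6 kcal/mol, and eight of ten lie between -2.4 kcal/mol and +0.5 kcal/mol: this step lies inside that span. What to allow for on a next step of this class computed alike: 1.8 kcal/mol around the barrier at M06-2X/def2-TZVP with the class's median added, as in eight of ten or more of these steps. On this step itself 62.4 kcal/mol with the median added gives 61.8 kcal/mol, 0.3 kcal/mol from the 62.1 kcal/mol at ωB97M-V/def2-TZVP: within that allowance; taken as it is, the barrier at M06-2X/def2-TZVP misses that at ωB97M-V/def2-TZVP by 0.3 kcal/mol; this step is itself among the 96 steps counted.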